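Let us put the step on the board: `CC[S:7]C.N#Cc1cccc([C:9](=[O:6])[O:3][OH:8])c1>>CC[S@@:7](C)=[O:8].N#Cc1cccc([C:9]([OH:6])=[O:3])c1`. In the first molecule, sulfur S7 carries a methyl group and an ethyl group. In the second, O8 holds H8 and is joined to O3. O3 sits on the carbonyl carbon C9, whose double bond goes to O6, and C9 stands on a benzene ring that also carries a cyano group.

As drawn, from left to right, this step is an oxidation of a sulfide or thiophene at sulfur by a peracid.

Reading both sides, S7-O8 and H8-O6 form, while O8-H8 and O8-O3 break. As drawn, O3-C9 rises to a double bond and C9-O6 drops to a single bond. So O8 ends on sulfur and H8 ends on O6.

How high is the saddle point that connects these two sides? And once we have a number, what exactly is it a number of: which kind of energy, counted from where?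

We need a convention for the opening figure: barriers are counted from the separated molecules; unless something else is named they are given in electronic energy, in the gas phase, at ωB97M-V/def2-TZVP//B3LYP-D3(BJ)/def2-SVP. For this step, the calculation gives an 11.9 kcal/mol barrier in electronic energy above the separated molecules at ωB97M-V/def2-TZVP//B3LYP-D3(BJ)/def2-SVP in the gas phase.

Now we walk through the kinds of energy, starting from that bare electronic value. What does the zero-point energy do? Including it, we arrive at a 12.0 kcal/mol barrier in electronic energy with zero-point energy above the separated molecules at ωB97M-V/def2-TZVP//B3LYP-D3(BJ)/def2-SVP in the gas phase.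

The next kind is enthalpy. The enthalpy of activation is the enthalpy difference between the transition state and the starting state: electronic energy plus zero-point and thermal contributions, plus the pressure-volume term. Here the saddle point stands at a 12.0 kcal/mol barrier in enthalpy above the separated molecules at ωB97M-V/def2-TZVP//B3LYP-D3(BJ)/def2-SVP in the gas phase.

What happens once we pass to free energy? The harmonic treatment yields a 23.5 kcal/mol barrier in free energy (harmonic, 1 atm) above the separated molecules at ωB97M-V/def2-TZVP//B3LYP-D3(BJ)/def2-SVP in the gas phase. How much hangs on the low modes? With Grimme's treatment of them we read a 25.0 kcal/mol barrier in free energy (low modes after Grimme, 1 atm) above the separated molecules at ωB97M-V/def2-TZVP//B3LYP-D3(BJ)/def2-SVP in the gas phase. And the standard state? Harmonic again, the count comes to a 21.6 kcal/mol barrier in free energy (harmonic, 1 M) above the separated molecules at ωB97M-V/def2-TZVP//B3LYP-D3(BJ)/def2-SVP in the gas phase. With the low modes after Grimme, the same standard state gives a 23.1 kcal/mol barrier in free energy (low modes after Grimme, 1 M) above the separated molecules at ωB97M-V/def2-TZVP//B3LYP-D3(BJ)/def2-SVP in the gas phase.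

All of these begin at the separated molecules. What if the count begins where the path itself begins, at the complex of the two partners? Electronic energy then gives an 18.6 kcal/mol barrier in electronic energy above the complex of the two partners at ωB97M-V/def2-TZVP//B3LYP-D3(BJ)/def2-SVP in the gas phase. In free energy, we have an 18.4 kcal/mol barrier in free energy (harmonic, 1 atm) above the complex of the two partners at ωB97M-V/def2-TZVP//B3LYP-D3(BJ)/def2-SVP in the gas phase.

How far apart do the two zeros lie? Counted from the complex of the two partners the barrier in electronic energy at B3LYP-D3(BJ)/def2-SVP in the gas phase is 11.4 kcal/mol higher than counted from the separated molecules. The depth of the complex is no sharp number here: in a double-zeta basis close partners borrow each other's basis functions, and that lowers both the complex and the transition state by a few kcal/mol against the separated molecules.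

Where does the step lead? The path has a -44.4 kcal/mol reaction energy in electronic energy between the minima at the two ends of the path at B3LYP-D3(BJ)/def2-SVP in the gas phase. The step closes with a -55.1 kcal/mol reaction energy in electronic energy between the minima at the two ends of the path at ωB97M-V/def2-TZVP//B3LYP-D3(BJ)/def2-SVP in the gas phase.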